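In the step below, which of the new carbon-carbon bonds is the shorter at the saddle point?

The reaction as drawn is `[n:7]1[c:9]([n:5][n:2][c:11]([n:8]1)-c1ccc(cc1)C(Nc1nc(N)nc(N/N=C/c2sccc2)n1)=O)C.[CH:3](OC)=[CH2:4]>>s1c(/C=N/Nc2nc(nc(N)n2)NC(c2ccc([C@:11]34[N:2]=[N:5][C@:9]([N:7]=[N:8]3)([C@@H:3]([CH2:4]4)OC)C)cc2)=O)ccc1`.

In kind, the step is a cycloaddition of an alkene to a tetrazine, as far as the bicycle that still holds nitrogen.

What has to change? The substrate carries a six-membered ring of four nitrogens, N2, N5, N7 and N8, and two carbons, C9 and C11. The methyl vinyl ether brings the double bond C3-C4. C11-C4 and C9-C3 form. C4-C3 drops to a single bond, while N7-N8 and N2-N5 each rise to a double bond. The ring bonds N8-C11, C11-N2, C9-N7 and C9-N5 drop to single bonds.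

What sits on the reacting atoms? C9 bears a methyl group. C11 bears a benzene ring, and an amide group stands para to that link. C3 bears the methoxy group and one hydrogen, and C4 is the methylene end. So C3, with its methoxy group, joins the methyl-bearing C9, and C4 joins the aryl-bearing C11.

Do the two ends of the alkene bind to the ring to the same degree? C9-C3 in the transition structure, 2.20 Å, is longer than C11-C4, 2.00 Å. Next to those values stand C11-C4 measuring 1.55 Å in the path's last minimum and C9-C3 measuring 1.56 Å at the path's product end.

How do the bond orders read at the saddle point? Bond orders (Wiberg) and charges stem from GFN2-xTB. The new bonds show a bond order of 0.41 for C11-C4 at the saddle point and a bond order of 0.25 for C9-C3. The old double bond stands at a bond order of 1.43 for C4-C3. The nitrogen pairs show a bond order of 1.54 for N7-N8 and a bond order of 1.56 for N2-N5. Around C11 the calculation gives a bond order of 1.19 for N8-C11 and a bond order of 1.18 for C11-N2. Around C9 it has a bond order of 1.24 for C9-N7 and a bond order of 1.24 for C9-N5.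

Which partner gives electrons? The methyl vinyl ether has given up electron density at the transition state, and the substrate has taken up electron density at the transition state.

How high is the step?

The scale is gas-phase electronic energy, from the separated molecules. Both geometries and energies were taken from the neural network potential OrbMol v2. The potential imitates ωB97M-V with def2-TZVPD. Energies and geometries both carry a correction from a small network taught on like steps at the potential's target DFT level. This step has a 14.8 kcal/mol barrier. The barrier belongs to a single starting conformer.

Where does it finish? For the whole step the computation finds an energy change of -17.1 kcal/mol between the isolated, relaxed molecules of both sides.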